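`COC(=O)C[N:2]=[N+:1]=[N-:6].FC(F)(F)C[C:3]#[CH:4]`

Notes for later, starting from the drawing. The azide carries a methylene on N2, and that methylene bears the methyl ester group. The alkyne is terminal: C4 holds a hydrogen, while C3 holds a methylene that bears the trifluoromethyl group. The step as drawn is `COC(=O)C[N:2]=[N+:1]=[N-:6].FC(F)(F)C[C:3]#[CH:4]>>COC(=O)C[n:2]1[n:1][n:6][cH:4][c:3]1CC(F)(F)F`. As drawn, from left to right, this step is a 1,3-dipolar cycloaddition of an azide to an alkyne. Two bonds form, N2-C3 and N6-C4. The drawn product has a five-membered ring of N2, N1, N6, C4 and C3, with the ester-bearing arm on N2 next to the trifluoroethyl arm on C3.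

The forecaster reasoned that neither partner would be strongly activated. It reasoned that each group would withdraw mildly through a saturated linker, so neither electron-demand pairing should be strongly favored. The forecaster reasoned that two new sigma bonds must form while a linear azide and a linear alkyne bend into a ring-like shape. It expected the barrier to look like that of an unactivated pair. The forecaster reasoned that one pi bond of each partner would give way to two strong sigma bonds, and that the new ring would add stabilization. It expected energy to be released, and it thought the weakly withdrawing substituents would change that amount only slightly.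

From here on, energies are given in electronic energy at ωB97M-V/def2-TZVP//B3LYP-D3(BJ)/def2-SVP in the gas phase and a barrier is counted from the separated molecules, unless something else is named. For the climb to the saddle point, the calculation lands on a barrier that comes to 19.3 kcal/mol above the separated molecules, in electronic energy at ωB97M-V/def2-TZVP//B3LYP-D3(BJ)/def2-SVP in the gas phase. The blind forecast of 26.0 kcal/mol for the barrier in electronic energy above the separated molecules at ωB97M-V/def2-TZVP//B3LYP-D3(BJ)/def2-SVP in the gas phase came out 6.7 kcal/mol too high.

Now the same saddle point in other kinds of energy. Zero-point energy comes in next, and the calculation arrives at a barrier that comes to 20.4 kcal/mol above the separated molecules, in electronic energy with zero-point energy at ωB97M-V/def2-TZVP//B3LYP-D3(BJ)/def2-SVP in the gas phase. The enthalpy of activation is the heat content of the saddle point minus that of the separated molecules, with zero-point and thermal energy counted in. Its value is a barrier that comes to 20.0 kcal/mol above the separated molecules, in enthalpy at ωB97M-V/def2-TZVP//B3LYP-D3(BJ)/def2-SVP in the gas phase. At B3LYP-D3(BJ)/def2-SVP in the gas phase, enthalpy in place of electronic energy moves the barrier, counted from the separated molecules, by 0.7 kcal/mol: the two values count as about the same.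

Free energy then brings a barrier that comes to 33.0 kcal/mol above the separated molecules, in free energy (harmonic, 1 atm) at ωB97M-V/def2-TZVP//B3LYP-D3(BJ)/def2-SVP in the gas phase. At B3LYP-D3(BJ)/def2-SVP in the gas phase, free energy (harmonic, 1 atm) in place of electronic energy raises the barrier, counted from the separated molecules, by 13.7 kcal/mol. With the low modes treated after Grimme, the value is a barrier that comes to 34.3 kcal/mol above the separated molecules, in free energy (low modes after Grimme, 1 atm) at ωB97M-V/def2-TZVP//B3LYP-D3(BJ)/def2-SVP in the gas phase. Changing the standard state gives a barrier that comes to 31.1 kcal/mol above the separated molecules, in free energy (harmonic, 1 M) at ωB97M-V/def2-TZVP//B3LYP-D3(BJ)/def2-SVP in the gas phase. Its low-mode counterpart is a barrier that comes to 32.4 kcal/mol above the separated molecules, in free energy (low modes after Grimme, 1 M) at ωB97M-V/def2-TZVP//B3LYP-D3(BJ)/def2-SVP in the gas phase.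

Last, where the step leads. The path ends with a reaction energy of -71.6 kcal/mol between the minima at the two ends of the path, in electronic energy at ωB97M-V/def2-TZVP//B3LYP-D3(BJ)/def2-SVP in the gas phase. The geometry level has a reaction energy of -69.6 kcal/mol between the minima at the two ends of the path, in electronic energy at B3LYP-D3(BJ)/def2-SVP in the gas phase. The two sides show a reaction energy of -76.5 kcal/mol between the separate, relaxed molecules of the two sides, in electronic energy at ωB97M-V/def2-TZVP//B3LYP-D3(BJ)/def2-SVP in the gas phase. The blind forecast of -61.0 kcal/mol for the reaction energy in electronic energy between the separate, relaxed molecules of the two sides at ωB97M-V/def2-TZVP//B3LYP-D3(BJ)/def2-SVP in the gas phase came out 15.5 kcal/mol too high.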